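`CC(C)(C)[N@@H+:5]([O-:6])[C:8](N)=O`

What changes in this step, and where does its barrier stand among the steps of its class? C8-O6 has to form and N5-C8 has to break in `CC(C)(C)[N@@H+:5]([O-:6])[C:8](N)=O>>CC(C)(C)[NH:5][O:6][C:8](N)=O`. The class of this step gathers steps that start from one molecule, drawn from a public data set and recomputed alike, in each of which, as here, a carbon-oxygen bond forms and a carbon-nitrogen bond breaks. The sorting looks at the changing bonds and at which of them share an atom, at nothing beyond in the molecule; the members hold up to 10 non-hydrogen atoms. The reactant is a neutral molecule with separated formal charges: N5 carries the positive charge, and O6, bonded to N5 alone, carries the negative one. N5 has four substituents as drawn, namely a tert-butyl group attached through its quaternary carbon, one hydrogen, O6 and C8, and the drawing gives this nitrogen a defined configuration. C8 is the carbon of a carbamoyl group, with a doubly bonded oxygen and an amino group on it. O6 and C8 are both attached to N5, with no bond between them in the reactant. The step is a shift of the carbamoyl group from N5 to O6 within one molecule. In the product, the new C8-O6 bond makes O6 a neutral oxygen with two single bonds, one to N5 and one to C8. N5 is now a neutral nitrogen bearing the tert-butyl group, hydrogen and O6. Counted from the minimum at the reactant end of the path: electronic energies, gas phase, geometries from B3LYP-D3(BJ)/def2-SVP throughout. 21.7 kcal/mol at M06-2X/def2-TZVP, 21.5 kcal/mol at ωB97M-V/def2-TZVP: this step's barrier moves by -0.2 kcal/mol between the two. For that change the class's median is -2.1 kcal/mol over 145 steps computed alike; eight of ten lie between -3.2 kcal/mol and +0.1 kcal/mol; this step lies inside that span. Between M06-2X/def2-TZVP and ωB97M-V/def2-TZVP the class moves by -2.1 kcal/mol in the median, less than the scatter around it: what counts on a next step of this class computed alike is the allowance, 2.2 kcal/mol around the barrier at M06-2X/def2-TZVP with the median added: it held in eight of ten or more of these steps. If nothing is added, this step's barrier at M06-2X/def2-TZVP is 0.2 kcal/mol off the one at ωB97M-V/def2-TZVP; the class's median added gives a sum of 19.6 kcal/mol, 1.9 kcal/mol away: within the allowance; on this step the median added makes the miss larger, not smaller. This step is one of the 145 steps counted.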